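`COC(=O)[N-:5]/[N+:3](C)=[N:4]/C.CC(=O)O[CH:2]=[CH2:9]>>COC(=O)[N:5]1[N:3](C)[N:4](C)[CH2:9][C@@H:2]1OC(C)=O`

`CC(=O)[N-:5]/[N+:3](C)=[N:4]/C.CC(=O)O[CH:2]=[CH2:9]>>CC(=O)O[C@H:2]1[N:5](C(C)=O)[N:3](C)[N:4](C)[CH2:9]1`

Taken from left to right as drawn, each of the two reactions is a 1,3-dipolar cycloaddition of an azimine to an alkene.

Both reactions share one alkene and one chain of three nitrogens. On the left-hand side, C2 and C9 are joined by a double bond, with an acetoxy group on C2 and C9 as a methylene end. Beside this alkene stands the open chain N4, N3, N5. N3 is the middle atom and bears a methyl group and a formal positive charge; N4 carries a methyl group and is double-bonded to N3; N5 is singly bonded to N3 and bears a formal negative charge. The right-hand side of each reaction is one neutral molecule with a five-membered ring, running N5, N3, N4, C9, C2. N4-C9 and N5-C2 are new bonds. N4-N3 drops to a single bond, C9-C2 drops to a single bond, and the formal charges on N3 and N5 are gone. The one group that is changed sits on N5. In the methoxycarbonyl member, N5 carries a methoxycarbonyl group; in the acetyl member, an acetyl group. On both sides of each reaction this group is bonded directly to N5 through its carbonyl carbon, so it stands on an atom whose bonds change. The atoms that tell the two groups apart, a methoxy group in one and a methyl group in the other, lie further off, on that carbonyl carbon.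

The structures of reactants and products were optimised once, at B3LYP-D3(BJ)/def2-SVP, and their harmonic frequencies come from that level too; neither the level nor the medium changes: each number is a reaction energy at B3LYP-D3(BJ)/def2-SVP in the gas phase; one definition serves both members: right-hand side less left-hand side, taken between the separate, relaxed molecules of the two sides; which member has the lower, that is the more negative, reaction energy is said only for differences above 1.0 kcal/mol; a molecule's zero-point-corrected energy takes in, beside the electronic energy, the energy that its harmonic vibrations keep at absolute zero.

In electronic energy the reaction energy of the methoxycarbonyl member is -50.1 kcal/mol and that of the acetyl member -51.5 kcal/mol: a difference of 1.4 kcal/mol, and the acetyl member lies lower.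

For the reaction energy in the zero-point-corrected energy the calculation returns -45.7 kcal/mol for the methoxycarbonyl member and -46.8 kcal/mol for the acetyl member, so that the acetyl member lies 1.1 kcal/mol lower.

On paper, the acetyl member's reaction forwards and the methoxycarbonyl member's backwards add up to an exchange, whose energy is the acetyl member's reaction energy less the methoxycarbonyl member's.

The methoxycarbonyl member's reaction energy shifts by +4.4 kcal/mol between electronic energy and the zero-point-corrected energy; the acetyl member's shifts by +4.7 kcal/mol; the difference between the two changes by 0.3 kcal/mol, from -1.4 kcal/mol to -1.1 kcal/mol.

For this class the count runs over 300 pairs, which draw on 222 reactions: the median shift of a reaction energy is 4.7 kcal/mol in size, the median change of a difference 0.2 kcal/mol; eight in ten differences change by 0.4 kcal/mol or less; a lower member can be named in electronic energy in 235 pairs: in the zero-point-corrected energy the same member is lower in 228, the other in none, and the call is too close in 7; this pair is one of the pairs counted for the class.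

Looking ahead to the next pair of this class, the difference in electronic energy serves as the estimate in the zero-point-corrected energy, to within 0.4 kcal/mol eight times out of ten; the ranking is kept in 228 of 235 ranked pairs; one reaction energy alone shifts by 4.7 kcal/mol in the median, at least double the 0.2 kcal/mol of a difference; the counts compare one setting with the other and give no verdict on the harmonic treatment.

Held against that rule, this pair's difference changes by 0.3 kcal/mol, within the rule's 0.4 kcal/mol; the acetyl member stays the lower member, in electronic energy and in the zero-point-corrected energy.

How often such an estimate holds was counted on some computed cases of the class; for further cases it may hold less often.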